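Read the two drawings first. The methoxy member is `CO[c:1]1[cH:4][cH:5]oc(=O)[cH:9]1.C[C:7]#[C:2]C>>CO[C:1]1=[CH:4][C@H:5]2OC(=O)[C@@H:9]1[C:7](C)=[C:2]2C`, and the trifluoromethyl member is `O=c1o[cH:5][cH:4][c:1](C(F)(F)F)[cH:9]1.C[C:7]#[C:2]C>>C[C:7]1=[C:2](C)[C@@H:5]2OC(=O)[C@H:9]1[C:1](C(F)(F)F)=[CH:4]2`. In both, the butyne closes onto the ring: C9-C7 forms and C5-C2 forms. As drawn, C1-C4 rises to a double bond, C9-C1 and C4-C5 drop to single bonds, and C7-C2 drops from a triple to a double bond. The one group that differs sits on C1. C1 gains no new bond to the butyne, yet it is joined directly to C9, which does gain one. So the change stands next to a reacting atom, and nothing on C5, C9, C7 or C2 differs.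

What should a group one atom away from a forming bond do? The forecaster reasoned that the ring would accept electron density from the butyne. It expected the trifluoromethyl group to pull density out of the ring and make the approach of the butyne easier. It expected the methoxy group to push density in. The methoxy group should also stabilise the starting ring through conjugation with the carbonyl, and that stabilisation should be partly lost on the way up. The forecaster concluded that the trifluoromethyl member would have the lower barrier, and it guessed a figure for the gap.

What follows is electronic energy at ωB97M-V/def2-TZVP on geometries from B3LYP-D3(BJ)/def2-SVP in the gas phase wherever nothing else is named, with each barrier counted from the separated molecules. On the ranking of the two barriers, the blind forecast that the trifluoromethyl member would have the lower barrier holds: the barrier in electronic energy above the separated molecules at ωB97M-V/def2-TZVP//B3LYP-D3(BJ)/def2-SVP in the gas phase for the methoxy member, 29.3 kcal/mol, is higher than that for the trifluoromethyl member, 22.8 kcal/mol. How wide is the gap? The barrier in electronic energy above the separated molecules at ωB97M-V/def2-TZVP//B3LYP-D3(BJ)/def2-SVP in the gas phase of the methoxy member lies 6.5 kcal/mol above that of the trifluoromethyl member. The blind forecast of 3.0 kcal/mol for the gap by which the trifluoromethyl member would lie below the other, both barriers taken in electronic energy above the separated molecules at ωB97M-V/def2-TZVP//B3LYP-D3(BJ)/def2-SVP in the gas phase, came out 3.5 kcal/mol too small. And on the method behind the geometries themselves? The barrier in electronic energy above the separated molecules at B3LYP-D3(BJ)/def2-SVP in the gas phase for the trifluoromethyl member, 18.6 kcal/mol, is lower than that for the methoxy member, 25.0 kcal/mol.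

What has to be known next is what each transition state looks like. The bond orders are of Wiberg's kind, in the IAO basis and the charges are IAO charges, at B3LYP-D3(BJ)/def2-SVP. Where does each stand on the path? The transition state is early in both members. How evenly do C9-C7 and C5-C2 form? The methoxy member shows a synchronicity of 0.88 at the transition state of the methoxy member, set beside a synchronicity of 0.93 at the transition state of the trifluoromethyl member. Which quantities can be set aside? The two members are about the same in the mean share of their change in bond order that the two forming bonds have made, the charge on C5, the charge on C7 and the charge on C2, all at the transition state. Where does each step end? The reaction energy in electronic energy between the separate, relaxed molecules of the two sides at ωB97M-V/def2-TZVP//B3LYP-D3(BJ)/def2-SVP in the gas phase for the methoxy member, -34.4 kcal/mol, is higher than that for the trifluoromethyl member, -39.8 kcal/mol.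

The next atom to ask about is C9, the ring carbon joined to C1. The charge on C9 at the transition state of the trifluoromethyl member, -0.19 e, is more positive than that at the transition state of the methoxy member, -0.24 e. Does the charge on C9 go along with the barrier here?

In this pair the lower barrier in electronic energy above the separated molecules at ωB97M-V/def2-TZVP//B3LYP-D3(BJ)/def2-SVP in the gas phase goes with the less negative charge on C9 at the transition state.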